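`CC[C@H:4](COC)[C:2](=O)[N:1]=[N+:7]=[N-:5]`

One bond forms and two break in this reaction: C4-N1 forms, C4-C2 breaks and N1-N7 breaks. In the same step, C2-N1 rises to a double bond and N7-N5 rises to a triple bond. The whole change, with labels on the reacting atoms, is `CC[C@H:4](COC)[C:2](=O)[N:1]=[N+:7]=[N-:5]>>CC[C@H:4](COC)[N:1]=[C:2]=O.[N:7]#[N:5]`.

The reactant, `CC[C@H:4](COC)[C:2](=O)[N:1]=[N+:7]=[N-:5]`, is one open-chain molecule with a carbonyl azide at its end. C2 is the carbonyl carbon: it carries the carbonyl oxygen, the alkyl carbon C4 and the azide nitrogen N1. The azide is a chain of three nitrogens, N1, N7 and N5, with a formal positive charge on N7 and a formal negative charge on N5. C4, the atom next to C2, is a stereocentre. Besides C2 it bears one hydrogen, an ethyl group and a methoxymethyl group, whose ether oxygen stands one methylene away from C4.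

Two products leave the step. One, `CC[C@H:4](COC)[N:1]=[C:2]=O`, is an isocyanate: N1 now links C4 to C2, and the chain of N1, C2 and the oxygen has two consecutive double bonds. C2 goes from three neighbours to two, and the carbonyl oxygen stays on it. The ethyl group, the methoxymethyl group and the hydrogen all stay on C4, which now bears N1 where it bore C2. The drawn configuration at C4 is the same on both sides of the arrow, with N1 in the position that C2 held. The other product, `[N:7]#[N:5]`, is dinitrogen, made of N7 and N5, both formally neutral. Of the three azide nitrogens, N1 alone remains in the organic product.

A card of this reaction's class is counted over 34 reactions that we have computed ourselves, each with a path that joins its two ends; each is, as drawn, a Curtius rearrangement; all of them start from an acyl azide in which a secondary carbon shifts (Curtius). At ωB97M-V/def2-TZVP//B3LYP-D3(BJ)/def2-SVP in the gas phase, all energies are electronic; a barrier counts from the minimum at the reactant end of the path. The card's barriers have a median of 26.5 kcal/mol; eight of ten lie between 25.7 kcal/mol and 29.6 kcal/mol. With each member left out in turn, the median of the others misses its barrier by 1.1 kcal/mol on the mean and comes within two kcal/mol for 79% of them. Left out in its turn, this reaction is given 26.6 kcal/mol. The barrier from the calculation itself is 26.1 kcal/mol. This barrier lies inside the span in which eight of ten of the card's barriers lie. The estimate missed by 0.5 kcal/mol, too high; that is smaller than the card's mean error of 1.1 kcal/mol. At the saddle point, for C4-N1 the card's middle eight tenths run from 2.19 Å to 2.26 Å, the card's estimate is 2.20 Å, the calculated length 2.19 Å; for C4-C2 the card's middle eight tenths run from 1.60 Å to 1.64 Å, the card's estimate is 1.60 Å, the calculated length 1.59 Å; for N1-N7 the card's middle eight tenths run from 1.75 Å to 1.81 Å, the card's estimate is 1.79 Å, the calculated length 1.79 Å. Judged by how far the bond changes have come, the transition state is early.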